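`Cc1nc(N)n[c:1]([O-:5])c1N1CCN(c2ccc(C#N)cc2)CC1.Fc1ccc([CH2:8][Br:9])cc1`

A: The bonds in question are O5-C8 and C8-Br9, in this step: `Cc1nc(N)n[c:1]([O-:5])c1N1CCN(c2ccc(C#N)cc2)CC1.Fc1ccc([CH2:8][Br:9])cc1>>Cc1nc(N)n[c:1]([O:5][CH2:8]c2ccc(F)cc2)c1N1CCN(c2ccc(C#N)cc2)CC1.[Br-:9]`. O5-C8 forms and C8-Br9 breaks. OrbMol v2, a neural network potential, gave the numbers.

B: What name does the step carry?

A: This is a displacement of halide from an alkyl halide by an aryloxide.

B: What sits on the reacting atoms?

A: O5 bears the formal negative charge and is bonded to C1, a ring carbon next to a ring nitrogen. The other ring neighbour of C1 carries a nitrogen of the piperazine ring. C8 is a methylene carbon bonded to Br9 and to a fluorophenyl ring.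

B: So C8 has to take on O5 and give up Br9. How long are those two bonds at the transition state, and what else is open?

A: Lengths come first. The calculation has C8-Br9 at 1.98 Å at the reactant end of the path. Against it stands 2.02 Å for O5-C8 and 2.50 Å for C8-Br9 at the transition state. For the new bond there is also O5-C8 at 1.45 Å at the product end of the path.

B: How much bonding do those lengths carry?

A: Here GFN2-xTB supplied the Wiberg bond orders and the charges. The calculation puts O5-C8 with a bond order of 0.33 at the transition state and C8-Br9 with a bond order of 0.45.

B: C1-O5 is a single line on both sides of the drawing. What does its bond order say?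

A: The same structure has C1-O5 with a bond order of 1.35.

B: Which partner supplies the electrons?

A: The substrate has given up charge at the transition state, and the fluorobenzyl bromide has taken up charge at the transition state.

B: How high is the barrier?

A: For the energy, all is gas phase and electronic energy, with the complex of the two partners as the zero, where nothing else is named. The climb comes out as a barrier of 14.8 kcal/mol. Only one starting conformer was followed. The potential learned from ωB97M-V/def2-TZVPD.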